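In the reaction `C/[C:4](=[N:2]\C1CC1)[N-:7][N+:1]#[C:8]c1ccc(Cl)cc1>>C[c:4]1[n:2](C2CC2)[c:8](-c2ccc(Cl)cc2)[n:1][n:7]1`, C4 carries a methyl group, N2 carries a cyclopropyl group and C8 carries a chlorophenyl group. C4 is doubly bonded to N2 and singly bonded to N7. N7 bears a formal negative charge, and its neighbour N1 bears a formal positive charge. N1 is triply bonded to C8. The atoms N2, C4, N7, N1 and C8 thus form an open chain with N2 at one end and C8 at the other. As drawn, from left to right, this step is a ring closure of an N-imidoyl nitrile imine to a 4H-1,2,4-triazole. The product holds a five-membered ring of two carbon atoms and three nitrogen atoms. One new bond is drawn, C8-N2, and none breaks. In the ring as drawn with localised bonds, C4-N2 drops to a single bond and N7-C4 rises to a double bond. C8-N1 is drawn triple in the reactant and double in that ring.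

How high is the saddle point between the open chain and the ring? And how does the quoted height move from one kind of energy to the next? The height of one saddle point can be quoted as several numbers, all correct, so each number has to name its kind of energy.

For what follows, unless the sentence names something else, read every energy as electronic energy at ωB97M-V/def2-TZVP on geometries from B3LYP-D3(BJ)/def2-SVP in the gas phase and every barrier as measured from the reactant at its lowest located minimum. The bare electronic energy gives the step a barrier of 4.2 kcal/mol at ωB97M-V/def2-TZVP//B3LYP-D3(BJ)/def2-SVP in the gas phase, in electronic energy, above the reactant at its lowest located minimum. Zero-point energy is the vibrational energy that every molecule retains at absolute zero. With that term included, the step has a barrier of 3.9 kcal/mol at ωB97M-V/def2-TZVP//B3LYP-D3(BJ)/def2-SVP in the gas phase, in electronic energy with zero-point energy, above the reactant at its lowest located minimum. For this term, the barrier, counted from the reactant at its lowest located minimum, moves by 0.3 kcal/mol when electronic energy with zero-point energy takes the place of electronic energy at B3LYP-D3(BJ)/def2-SVP in the gas phase: the two values count as about the same.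

Enthalpy is the next kind of energy, and it assigns the step a barrier of 3.3 kcal/mol at ωB97M-V/def2-TZVP//B3LYP-D3(BJ)/def2-SVP in the gas phase, in enthalpy, above the reactant at its lowest located minimum. For enthalpy, the barrier, counted from the reactant at its lowest located minimum, moves by 0.9 kcal/mol when enthalpy takes the place of electronic energy at B3LYP-D3(BJ)/def2-SVP in the gas phase: the two values count as about the same.

The harmonic treatment gives a barrier of 5.3 kcal/mol at ωB97M-V/def2-TZVP//B3LYP-D3(BJ)/def2-SVP in the gas phase, in free energy (harmonic, 1 atm), above the reactant at its lowest located minimum. With this treatment, the barrier, counted from the reactant at its lowest located minimum, rises by 1.1 kcal/mol when free energy (harmonic, 1 atm) takes the place of electronic energy at B3LYP-D3(BJ)/def2-SVP in the gas phase.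

The handling of the low modes is the next choice. With the low modes after Grimme, the step has a barrier of 4.7 kcal/mol at ωB97M-V/def2-TZVP//B3LYP-D3(BJ)/def2-SVP in the gas phase, in free energy (low modes after Grimme, 1 atm), above the reactant at its lowest located minimum. For this handling, the barrier, counted from the reactant at its lowest located minimum, moves by 0.5 kcal/mol when free energy (low modes after Grimme, 1 atm) takes the place of electronic energy at B3LYP-D3(BJ)/def2-SVP in the gas phase: the two values count as about the same.

The standard state remains. On the molar scale, the harmonic treatment gives a barrier of 5.3 kcal/mol at ωB97M-V/def2-TZVP//B3LYP-D3(BJ)/def2-SVP in the gas phase, in free energy (harmonic, 1 M), above the reactant at its lowest located minimum. On the same scale, the handling of the low modes after Grimme gives a barrier of 4.7 kcal/mol at ωB97M-V/def2-TZVP//B3LYP-D3(BJ)/def2-SVP in the gas phase, in free energy (low modes after Grimme, 1 M), above the reactant at its lowest located minimum.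

Where does the step lead? The step shows a -47.1 kcal/mol reaction energy at B3LYP-D3(BJ)/def2-SVP in the gas phase, in electronic energy, between the minima at the two ends of the path. The step has a -56.9 kcal/mol reaction energy at ωB97M-V/def2-TZVP//B3LYP-D3(BJ)/def2-SVP in the gas phase, in electronic energy, between the minima at the two ends of the path.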